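The bonds to make and break, named by atom label, are read off this drawing: `[CH2:4]=[N+:6]=[N-:8].C[C:9](C1CC1)=[CH2:5]>>C[C@:9]1(C2CC2)[N:8]=[N:6][CH2:4][CH2:5]1`. The step drawn here, read from left to right, is a 1,3-dipolar cycloaddition of a diazo compound to an alkene. On the left stands diazomethane: C4 is a methylene carbon double-bonded to N6, which carries the formal plus charge, and N6 is double-bonded to the end nitrogen N8, which carries the formal minus charge. Its partner is an alkene, with the methylene end C5 double-bonded to C9, and C9 bears a methyl group and a cyclopropyl group. On the right stands one five-membered ring, running C9, N8, N6, C4, C5. C4-C5 forms between the two methylene carbons, and N8-C9 forms from the end nitrogen to the substituted alkene carbon. No bond breaks outright: C4-N6 drops to a single bond, and C5-C9 drops to a single bond. N6 and N8 share a double bond in the ring and carry no formal charge. C9 is a stereocentre as drawn, bonded to N8, C5, the methyl group and the cyclopropyl group. Only the level of the energy changes: the geometries are those of B3LYP-D3(BJ)/def2-SVP; all energies are electronic energies in the gas phase; a reaction energy is the difference between the separate, relaxed molecules of the two sides. This step's reaction energy is -28.9 kcal/mol at B3LYP/def2-SVP and -35.1 kcal/mol at B3LYP-D3(BJ)/def2-SVP, a shift of -6.2 kcal/mol. Among the 719 steps counted for this class, the median shift is -7.8 kcal/mol and eight of ten fall between -9.7 kcal/mol and -6.3 kcal/mol; this step, one of those counted, lies over that span. For a further step of this class, the class's rule gives its reaction energy at B3LYP-D3(BJ)/def2-SVP as the one at B3LYP/def2-SVP less 7.8 kcal/mol, usually to within 1.9 kcal/mol, that span's farthest reach from its median; what the margin covers is the shift's spread among the counted steps, not the error of either level. Worked on this step, -28.9 kcal/mol less 7.8 kcal/mol makes -36.7 kcal/mol; the calculation at B3LYP-D3(BJ)/def2-SVP has -35.1 kcal/mol, a gap of 1.6 kcal/mol, inside the margin; a step beyond the span's end nearer the median can still lie inside the margin, which is the span's longer side.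

How often such an estimate holds was counted on some computed cases of the class; for further cases it may hold less often.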